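Bonds to make and break, reading `C[NH:1][NH:3][CH:5](C)[CH2:2]C>>C/[N:1]=[NH+:3]/[CH-:5]C.C[CH3:2]`: C2-H1 is the one to make, C5-C2 and N1-H1 the two to break. A class here gathers steps in which the same bonds change; in this step a carbon-hydrogen bond forms, a carbon-carbon bond breaks, a hydrogen-nitrogen bond breaks and a nitrogen-nitrogen single bond becomes a double bond; its fellow members are steps that start from one molecule, from a public data set, recomputed here. For the class it counts which bonds change and which of them share an atom, nothing else in the molecule; no member has more than 10 non-hydrogen atoms.

The reactant `C[CH2:2][CH:5](C)[NH:3][NH:1]C` is an open-chain hydrazine, one neutral molecule, with N1 and N3 joined by a single bond. N1 carries a methyl group and H1. N3 carries one hydrogen and the carbon C5. C5 carries a methyl group, one hydrogen and C2, the methylene carbon of an ethyl group, and C2 carries the methyl end of that ethyl group besides its two hydrogens. H1 and C2 stand at the two ends of the chain N1, N3, C5: H1 comes off N1, the ethyl group comes off C5, and C2 takes up H1 to give ethane, `C[CH3:2]`. At the saddle point the reacting atoms N1, N3, C5, C2 and H1 form a ring of five atoms. In the other product, `C[CH-:5]/[NH+:3]=[N:1]/C`, the double bond between N1 and N3 is new, N3 bears a positive formal charge and C5 a negative one, with three bonds left on C5.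

The two barriers told here count from the minimum at the reactant end of the path; in this class one molecule passes through the saddle point; all at B3LYP-D3(BJ)/def2-SVP in the gas phase, the geometries and harmonic frequencies too. Vibrations keep half a quantum each even at absolute zero: the zero-point energy; its change on the way to the saddle point goes into the barrier. In electronic energy the barrier is 67.0 kcal/mol, with zero-point energy 61.6 kcal/mol: this step's correction comes to -5.4 kcal/mol. The class is counted over 51 steps: their median correction is -5.3 kcal/mol, and four in five of them fall between -6.0 kcal/mol and -4.7 kcal/mol; the step told here lies inside that range. To estimate a further step of this class, take 5.3 kcal/mol off its electronic barrier and expect to be within 0.7 kcal/mol, as for at least four in five counted steps. Here: 61.7 kcal/mol with the median correction, 61.6 kcal/mol by the calculation: 0.1 kcal/mol apart, inside the margin. This step's electronic barrier is better taken from ωB97M-V/def2-TZVP, which on the same geometries gives 75.0 kcal/mol.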